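`C[C:2](=[CH2:3])[CH-:1][N+:4](c1cccc(Cl)c1)=[CH2:9]`

How close do C9 and C3 have to come at the transition state, and how high is the climb to reach it?

I start with the drawing: `C[C:2](=[CH2:3])[CH-:1][N+:4](c1cccc(Cl)c1)=[CH2:9]>>C[C:2]1=[CH:1][N:4](c2cccc(Cl)c2)[CH2:9][CH2:3]1`. On the left I read a chain of five atoms: C3, C2, C1, N4, C9. C3 is a methylene end, double-bonded to C2. C2 carries a methyl group. C1 carries one hydrogen and the formal negative charge. N4 carries the formal positive charge and a chlorophenyl ring, with the chlorine meta to N4. N4 is double-bonded to C9, the other methylene end. The two ends of the chain meet, so a ring closes.

The step drawn here, read from left to right, is a 1,5-electrocyclisation of a C-vinyl azomethine ylide.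

I count the changes. One bond forms: C9-C3. The product `C[C:2]1=[CH:1][N:4](c2cccc(Cl)c2)[CH2:9][CH2:3]1` holds a five-membered ring and no formal charges. N4-C9 drops to a single bond. C2-C3 drops to a single bond. C1-C2 rises to a double bond.

That leaves me three questions. How long is the new bond at the saddle point? How far have the other three bonds moved? Does either methylene end change its charge?

I take the length now. The calculation has C9-C3 measuring 2.52 Å at the transition state, against C9-C3 measuring 1.55 Å at the product end of the path.

Next, the bond orders. Bond orders are Wiberg bond orders in the IAO basis and charges are IAO charges, at B3LYP-D3(BJ)/def2-SVP. The new bond shows a bond order of 0.41 for C9-C3 at the transition state, and C9-C3 stands at 30% of its change in bond order. The other three stand at a bond order of 1.45 for C1-C2, a bond order of 1.27 for N4-C9 and a bond order of 1.45 for C2-C3. I can now place the saddle point on the path: this is an early transition state. I also check for hidden intermediates: the path has a single stage.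

Now the two ends. I start with C9 with a charge of -0.34 e at the reactant end of the path and C3 with a charge of -0.36 e. Then I compare C9 with a charge of -0.28 e at the transition state and C3 with a charge of -0.35 e.

Now the climb. Barriers are counted from the reactant at its lowest located minimum; unless something else is named they are given in electronic energy, in the gas phase, at ωB97M-V/def2-TZVP//B3LYP-D3(BJ)/def2-SVP. In the calculation, on the geometries optimised at B3LYP-D3(BJ)/def2-SVP, the saddle point's and those of the minima on both sides, the barrier in electronic energy above the reactant at its lowest located minimum in the gas phase comes to 7.9 kcal/mol at B3LYP-D3(BJ)/def2-SVP, 7.5 kcal/mol at B3LYP/6-31G(d), 6.9 kcal/mol at B3LYP-D3(BJ)/6-31G(d), 6.9 kcal/mol at PBE0-D3(BJ)/def2-SVP and 8.1 kcal/mol at ωB97M-V/def2-TZVP.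

Does a continuum medium move that figure? Going from the gas phase to the SMD (solvation model based on density) continuum model of acetonitrile at B3LYP-D3(BJ)/def2-SVP, in electronic energy, moves the barrier, counted from the reactant at its lowest located minimum, by 0.5 kcal/mol, which counts as about the same.

Where does the step end? The ring closure finishes with a reaction energy of -50.8 kcal/mol at ωB97M-V/def2-TZVP//B3LYP-D3(BJ)/def2-SVP in the gas phase, in electronic energy, between the reactant and the product, each at its lowest located minimum.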